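The structures as drawn, `Clc1ccc(C[S:3][O:7][CH2:1][C:4]#[CH:5])cc1>>Clc1ccc(C[S@:3]([CH:5]=[C:4]=[CH2:1])=[O:7])cc1`, put a benzyl group on sulfur and a three-carbon alkynyl chain on oxygen. The step drawn here, read from left to right, is a [2,3]-sigmatropic rearrangement of a propargylic sulfenate to an allenyl sulfoxide. In the reactant `[CH:5]#[C:4][CH2:1][O:7][S:3]Cc1ccc(Cl)cc1`, S3 carries two single bonds: one to the methylene carbon of the benzyl group, whose six-membered ring bears chlorine para to that methylene, and one to O7. O7 is joined by a single bond to C1, a methylene carbon. C1 is bonded to C4, and C4 is bonded by a triple bond to C5, which carries one hydrogen. S3, O7, C1, C4 and C5 lie in one open chain, with S3 and C5 at its two ends. The benzyl group and its chlorine stand on no changing bond. Five bonds change between the labelled atoms: one forms, one breaks, and three change order. C5-S3 forms and joins the two ends of that chain, and C1-O7 breaks. O7-S3 rises to a double bond, C4-C1 rises to a double bond, and C5-C4 drops from a triple to a double bond. At the saddle point the reacting atoms form a ring of five atoms. In the product `[CH2:1]=[C:4]=[CH:5][S@:3](=[O:7])Cc1ccc(Cl)cc1`, S3 bears the benzyl group, O7 and C5, and is drawn with a defined configuration; C4 bears two double bonds, with C1 a methylene end and C5 carrying its hydrogen. Counted from the reactant at its lowest located minimum: electronic energies, gas phase, geometries from B3LYP-D3(BJ)/def2-SVP throughout. -4.3 kcal/mol: by so much this step's barrier moves from B3LYP-D3(BJ)/def2-SVP, 21.2 kcal/mol, to B3LYP-D3(BJ)/def2-TZVP, 16.9 kcal/mol. The class's own record, 66 steps computed alike: a median move of -5.2 kcal/mol, eight of ten from -6.0 kcal/mol to -4.3 kcal/mol: this step lies at the upper edge of that span. A next step of this class computed alike: its barrier at B3LYP-D3(BJ)/def2-SVP plus the class's median, give or take 0.9 kcal/mol, is what to expect at B3LYP-D3(BJ)/def2-TZVP: it held in eight of ten or more of these steps. This step's own sum, 16.0 kcal/mol, misses its barrier at B3LYP-D3(BJ)/def2-TZVP by 0.9 kcal/mol: within the allowance; without the median added the miss is 4.3 kcal/mol; this step is itself among the 66 steps counted.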